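`CO[CH:2]=[C:3]=O.C1CO[CH:7]=[CH:8]C1`

Start with the bonds, and take them by their labels. C2-C8 forms and C3-C7 forms; these are the two new bonds. C2-C3 drops to a single bond, and C7-C8 drops to a single bond as well. Here is the whole step: `CO[CH:2]=[C:3]=O.C1CO[CH:7]=[CH:8]C1>>CO[C@@H:2]1[C:3](=O)[C@H:7]2OCCC[C@@H:8]12`. One reactant is `CO[CH:2]=[C:3]=O`, where C2 carries the methoxy group and C3 carries the terminal oxygen. The other is `C1CO[CH:7]=[CH:8]C1`, a six-membered ring in which C7 sits next to the ring oxygen. The product `CO[C@@H:2]1[C:3](=O)[C@H:7]2OCCC[C@@H:8]12` holds a four-membered ring joined to the six-membered one.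

Now you ask: how high is the barrier? And a second question comes at once: which barrier do you mean, when one saddle point can be quoted in several ways? You need a convention before any number, and here it is: the level is ωB97M-V/def2-TZVP//B3LYP-D3(BJ)/def2-SVP in the gas phase and the energies are given in electronic energy, unless something else is named; a barrier is counted from the separated molecules.

With that fixed, the calculation finds a barrier of 19.0 kcal/mol in electronic energy above the separated molecules at ωB97M-V/def2-TZVP//B3LYP-D3(BJ)/def2-SVP in the gas phase. That is the bare electronic number. What comes next? Zero-point energy is the vibrational energy that a molecule keeps even in its lowest vibrational state. Including it, you get a barrier of 20.6 kcal/mol in electronic energy with zero-point energy above the separated molecules at ωB97M-V/def2-TZVP//B3LYP-D3(BJ)/def2-SVP in the gas phase. The next kind to quote is the enthalpy, and for it the computed value is a barrier of 19.9 kcal/mol in enthalpy above the separated molecules at ωB97M-V/def2-TZVP//B3LYP-D3(BJ)/def2-SVP in the gas phase.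

And the free energy? Here you read a barrier of 33.6 kcal/mol in free energy (harmonic, 1 atm) above the separated molecules at ωB97M-V/def2-TZVP//B3LYP-D3(BJ)/def2-SVP in the gas phase. As for the step between these kinds, going from electronic energy to free energy (harmonic, 1 atm) at B3LYP-D3(BJ)/def2-SVP in the gas phase raises the barrier, counted from the separated molecules, by 14.6 kcal/mol. What happens if the low modes are treated after Grimme? The result is a barrier of 33.9 kcal/mol in free energy (low modes after Grimme, 1 atm) above the separated molecules at ωB97M-V/def2-TZVP//B3LYP-D3(BJ)/def2-SVP in the gas phase. What does the standard state do? With the harmonic treatment you have a barrier of 31.7 kcal/mol in free energy (harmonic, 1 M) above the separated molecules at ωB97M-V/def2-TZVP//B3LYP-D3(BJ)/def2-SVP in the gas phase, and with the other treatment of the low modes a barrier of 32.0 kcal/mol in free energy (low modes after Grimme, 1 M) above the separated molecules at ωB97M-V/def2-TZVP//B3LYP-D3(BJ)/def2-SVP in the gas phase.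

So much for the kind of energy. Now keep the geometries as they are and change only the level. What does each one give? Side by side, on the geometries optimised at B3LYP-D3(BJ)/def2-SVP, the saddle point's and those of the minima on both sides, the barrier in electronic energy above the separated molecules in the gas phase comes to 12.1 kcal/mol at B3LYP-D3(BJ)/def2-SVP, 11.7 kcal/mol at PBE0-D3(BJ)/def2-TZVP, 17.0 kcal/mol at ωB97X-D/6-311+G(d,p), 18.3 kcal/mol at ωB97X-D/def2-TZVP and 19.0 kcal/mol at ωB97M-V/def2-TZVP. You can also set each against the level of the geometry itself. For one of them, in electronic energy in the gas phase, the change from B3LYP-D3(BJ)/def2-SVP to PBE0-D3(BJ)/def2-TZVP//B3LYP-D3(BJ)/def2-SVP moves the barrier, counted from the separated molecules, by 0.4 kcal/mol, which counts as about the same. For another, in electronic energy in the gas phase, the change from B3LYP-D3(BJ)/def2-SVP to ωB97X-D/6-311+G(d,p)//B3LYP-D3(BJ)/def2-SVP raises the barrier, counted from the separated molecules, by 4.9 kcal/mol. And with the other basis set, in electronic energy in the gas phase, the change from B3LYP-D3(BJ)/def2-SVP to ωB97X-D/def2-TZVP//B3LYP-D3(BJ)/def2-SVP raises the barrier, counted from the separated molecules, by 6.2 kcal/mol.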